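Trust nothing here that has not been counted off the drawings. `O[CH:4]=[CH2:11]` and `[H]/N=N\[CH:6]=O` are the starting structures of the first reaction. `N[C:8](=O)[O:9]O` and `N[C:2](O)=[O:3]` are the starting structures of the second reaction.

Take the first reaction's structures in turn. In `[CH2:11]=[CH:4]O`, C4 and C11 are joined by a double bond. C4 carries the hydroxyl group and one hydrogen, and C11 is a methylene end. In `[H]/N=N\[CH:6]=O`, C6 bears the carbonyl oxygen, the hydrogen H6 and a nitrogen. That nitrogen is doubly bonded to a second nitrogen, which ends in a hydrogen of its own.

Where do these atoms stand at the end? `[H]/N=N\[C:6](=O)[CH2:11][CH2:4]O` is the product of the first reaction. Read along its chain: the nitrogen pair, C6 with its carbonyl oxygen, then C11, then C4 with its hydroxyl group. Count the atoms across the arrow and none goes missing. Two bonds form, one breaks, and one drops in order. C6-H6 breaks. C4-H6 forms. C11-C6 forms. C4-C11 drops to a single bond. The product of this reaction has no carbon-carbon double bond. C11, a methylene end at the start, now stands inside the chain as a methylene between C6 and C4. C6 bears no hydrogen any more, and C4 carries two hydrogens beside its hydroxyl group. The nitrogen pair and the carbonyl oxygen come through as they were drawn. At the transition state the reacting atoms form a ring of four atoms: C4, C11, C6 and H6.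

The second reaction gets the same audit. In `N[C:8](=O)[O:9]O`, C8 bears an amino group, a carbonyl oxygen and O9. O9 is bonded to a further oxygen that carries a hydrogen, which makes a hydroperoxy group. In `N[C:2](=[O:3])O`, C2 bears an amino group, a hydroxyl group and O3, and C2 and O3 are joined by a double bond.

`N[C@:2](O)([O:3][C:8](N)=O)[O:9]O` is the product of the second reaction. C2 now carries four groups on single bonds: the amino group, the hydroxyl group, O3 and O9. O3 links C2 to C8, and C8 keeps its amino group and its carbonyl oxygen. The atom count closes here too, and the amino and hydroxyl groups stand in the product with the hydrogens they started with. Again two bonds form, one breaks, and one drops in order. C8-O9 breaks. O9-C2 forms. C8-O3 forms. C2-O3 drops to a single bond. The oxygen-oxygen link of the hydroperoxy group comes through intact, with O9 still attached to its hydroxyl oxygen. At the transition state the reacting atoms form a ring of four atoms: C8, O9, C2 and O3. Every label in this reaction sits on a carbon or an oxygen.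

Held side by side, the drawings share a form. In each reaction a single bond breaks, its two ends add across a double bond, and that double bond drops to a single bond. Each has a ring of four reacting atoms at its transition state. The drawings also part in several places. The double bond that takes up the two ends joins two carbons in the first reaction, and a carbon and an oxygen in the second reaction. The bond that breaks joins carbon to hydrogen in the first reaction, and carbon to oxygen in the second reaction. The surrounding groups differ as well: a nitrogen pair and a lone hydroxyl group in the first reaction, amino groups on both carbons and a hydroperoxy group in the second reaction.

On the count of atoms and bonds, one or more of the bonds that form or break in the first reaction end at a hydrogen atom, in the second reaction none does; both start from two molecules and end as one; the two are paired because their electronic barriers lie within 5.0 kcal/mol, their heavy atoms within three, they share no molecule and are not of one class.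

H6 stands on C6 at the start and on C4 at the end of the first reaction. O9 stands on C8 at the start and on C2 at the end of the second reaction.

Each barrier is counted from the separated molecules; all stand at ωB97M-V/def2-TZVP on geometries from B3LYP-D3(BJ)/def2-SVP in the gas phase. A frequency calculation at B3LYP-D3(BJ)/def2-SVP gives the zero-point and thermal terms; the temperature is 298.15 K.

The barrier of the first reaction, kind by kind, in kcal/mol: 40.8 (electronic energy), 41.4 (with zero-point energy), 40.3 (enthalpy), 53.9 (free energy, harmonic, 1 atm), 52.0 (free energy, low modes after Grimme, 1 M).

The second reaction's barrier in kcal/mol: electronic energy 45.5; with zero-point energy 46.9; enthalpy 45.4; free energy (harmonic, 1 atm) 61.1; free energy (low modes after Grimme, 1 M) 59.2.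

From 1 atm to 1 M both free-energy barriers fall by 1.9 kcal/mol at 298.15 K (RT ln 24.46): in each reaction two molecules become one saddle point. Apart from the standard state, the last step moves the first reaction's barrier by 0.0 and the second's by 0.0 kcal/mol: the low modes' treatment after Grimme.

The second reaction's barrier is the higher in both: by 4.7 kcal/mol in electronic energy and by 7.2 kcal/mol in free energy (low modes after Grimme, 1 M), a gap wider by 2.5 kcal/mol. Zero-point energy changes the first reaction's barrier less the second's by -0.8, the step to enthalpy by +0.4, the step to free energy by -2.1 and the last step by 0.0 kcal/mol; a plus raises the first reaction's barrier against the second's. No other step moves the gap as far as the step to free energy does; in 42 of every 100 pairs of this kind (a hydrogen at the changing bonds in one reaction alone; both from two molecules to one) chosen as this one is, computed alike, in which one step leads at all, the same step leads. From enthalpy to free energy (harmonic, 1 atm) the second reaction's barrier shifts by +15.7 and the first reaction's by +13.6 kcal/mol; 2.1 kcal/mol lies between the two steps, and the higher one is the second reaction's. The first reaction: translation +10.6, rotation +5.1, vibrations -2.1 kcal/mol: together the step of +13.6 kcal/mol from enthalpy to free energy (harmonic, 1 atm). The second reaction: translation +10.9, rotation +6.0, vibrations -1.2 kcal/mol: together the step of +15.7 kcal/mol from enthalpy to free energy (harmonic, 1 atm). The gap between the two steps comes from the motion of whole molecules (translation and rotation), 1.2 kcal/mol, and, the same way, from the vibrations, 0.9 kcal/mol; in 82 of 100 pairs of this kind in which this step leads the larger of the two differences comes from the motion of whole molecules. In this pair, as in 67 of 100 of its kind, the lower zero-point step is that of the reaction with a hydrogen among the atoms whose bonds form or break; here every pair of the kind is counted, whichever step leads, and only the two zero-point steps are compared.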